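Let us start with what is drawn. In `CC(=O)/[CH:5]=[N+:2](/C)[O-:7]` the carbon C5 carries an acetyl group, N2 carries a methyl group and a formal positive charge, and O7 carries the negative charge. In `CO[CH:1]=[CH2:4]` a methoxy group sits on C1, while C4 is a plain methylene end. The product `CO[C@H:1]1[C@H:5](C(C)=O)[N:2](C)[O:7][CH2:4]1` is a ring of five atoms as drawn, with the methoxy and acetyl groups on neighbouring carbons.

Which bonds must change? C5-C1 forms and O7-C4 forms, two new bonds in the same step. C5-N2 drops to a single bond, and C1-C4 drops to a single bond as well. At the saddle point the reacting atoms make a ring of five atoms, in the endo arrangement, with the acetyl carbonyl group s-trans to the reacting C5-N2 double bond.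

Before any number, we recall what one would expect from the structures alone. The forecaster reasoned that the acetyl group pulls electron density out of the three-atom partner, and that the methoxy group pushes density into the alkene. It reasoned that the alkene should therefore donate into its partner. The forecaster thought that the polarised alkene would sooner bond through C4 to C5, so the barrier of this orientation was expected to lie somewhat above that of the best channel. For the reaction energy, the forecaster argued that two pi bonds are traded for two sigma bonds in a relaxed ring, so the product should lie below the reactants. It thought that the lost conjugation of the acetyl group and the closeness of the two neighbouring substituents would take away some of that gain.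

Now we need a convention: the level is ωB97M-V/def2-TZVP//B3LYP-D3(BJ)/def2-SVP in the gas phase and the energies are given in electronic energy, unless something else is named; a barrier is counted from the separated molecules. For the saddle point the calculation finds a barrier of 17.3 kcal/mol in electronic energy above the separated molecules at ωB97M-V/def2-TZVP//B3LYP-D3(BJ)/def2-SVP in the gas phase. On that height, the blind forecast of 16.0 kcal/mol for the barrier in electronic energy above the separated molecules at ωB97M-V/def2-TZVP//B3LYP-D3(BJ)/def2-SVP in the gas phase came out 1.3 kcal/mol too low, which counts as a hit. The blind forecast of -29.0 kcal/mol for the reaction energy in electronic energy between the separate, relaxed molecules of the two sides at ωB97M-V/def2-TZVP//B3LYP-D3(BJ)/def2-SVP in the gas phase came out 0.5 kcal/mol too high, which counts as a hit.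

We now walk the same saddle point through the kinds of energy. With the vibrational ground level included, going from electronic energy to electronic energy with zero-point energy at B3LYP-D3(BJ)/def2-SVP in the gas phase moves the barrier, counted from the separated molecules, by 0.7 kcal/mol, which counts as about the same. The enthalpy of activation is the heat content of the saddle point minus that of the starting molecules, thermal terms included. Here going from electronic energy to enthalpy at B3LYP-D3(BJ)/def2-SVP in the gas phase moves the barrier, counted from the separated molecules, by 0.2 kcal/mol, which counts as about the same. Next comes the free energy, where going from electronic energy to free energy (harmonic, 1 atm) at B3LYP-D3(BJ)/def2-SVP in the gas phase raises the barrier, counted from the separated molecules, by 13.4 kcal/mol. Changing the standard state, we get a barrier of 28.8 kcal/mol in free energy (harmonic, 1 M) above the separated molecules at ωB97M-V/def2-TZVP//B3LYP-D3(BJ)/def2-SVP in the gas phase. Treating the low modes differently, we arrive at a barrier of 31.1 kcal/mol in free energy (low modes after Grimme, 1 atm) above the separated molecules at ωB97M-V/def2-TZVP//B3LYP-D3(BJ)/def2-SVP in the gas phase.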